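Which bonds have to be made and broken in `O[CH3:1].N=[C:7]=[N:8][CH:9]=[CH2:5]>>[H]/N=[C:7](\[N:8]=[CH:9]/[CH3:5])[CH2:1]O`? C1-H1 breaks, C5-H1 forms and C1-C7 forms, so the hydrogen H1 passes from C1 to C5 and the carbon C1 ends up bound to C7. That is not all that has to change. C7-N8 drops to a single bond, C9-N8 rises to a double bond and C5-C9 drops to a single bond. At the saddle point the reacting atoms form a ring of six atoms: C1, H1, C5, C9, N8 and C7.

How high is the barrier to this change, and how far does its number differ from level to level? A sceptic asks for the level before accepting any barrier. The saddle point and the minima on both sides were optimised at B3LYP-D3(BJ)/def2-SVP, and every other level here is a single point on those geometries. The terms of the count come next: unless something else is named, an energy here is an electronic energy at B3LYP-D3(BJ)/def2-SVP in the gas phase, and a barrier is counted from the separated molecules.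

For this step the calculation gives a 46.9 kcal/mol barrier in electronic energy above the separated molecules at B3LYP-D3(BJ)/def2-SVP in the gas phase. What does that number look like with the dispersion term taken away? The same geometries then carry a 53.3 kcal/mol barrier in electronic energy above the separated molecules at B3LYP/def2-SVP//B3LYP-D3(BJ)/def2-SVP in the gas phase. At B3LYP-D3(BJ)/def2-SVP, in electronic energy, the D3(BJ) dispersion term lowers the barrier, counted from the separated molecules, by 6.4 kcal/mol.

One level is still to be examined, a single point with another functional and another basis set. What does it say of this saddle point? It returns a 54.8 kcal/mol barrier in electronic energy above the separated molecules at ωB97M-V/def2-TZVP//B3LYP-D3(BJ)/def2-SVP in the gas phase. Going from B3LYP-D3(BJ)/def2-SVP to ωB97M-V/def2-TZVP//B3LYP-D3(BJ)/def2-SVP, in electronic energy in the gas phase, raises the barrier, counted from the separated molecules, by 7.9 kcal/mol.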